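The forecaster looked at `C[C:6]([CH3:2])=[C:7](C)/[CH:4]=[N:3]/c1ccc(Cl)cc1>>C[C:6](=[CH2:2])/[C:7](C)=[CH:4]\[NH:3]c1ccc(Cl)cc1` and it thought of one hydrogen travelling from C2 to N3 within a single molecule. What can be read off the drawing? On the left of the arrow, C2 is a methyl carbon on C6, C6-C7 is a double bond, C7 is joined to C4, and C4-N3 is a double bond with the chlorophenyl ring on N3. On the right, the former H2 sits on N3. H2-N3 forms and H2-C2 breaks. C2-C6 rises to a double bond and C7-C4 rises to a double bond, while C6-C7 and C4-N3 each drop to a single bond.

The step drawn here, read from left to right, is a [1,5] sigmatropic shift of hydrogen from a methyl group, cis to the imine carbon and facing the lone pair of nitrogen, to the nitrogen of a 1-azadiene, giving a dienamine.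

What could somebody say from this alone? The forecaster reasoned from hydrogen shifts in open-chain dienes. It argued that the cost of the cyclic transition state should set the barrier, and that substituents should count for less. It judged that a nitrogen in place of a terminal carbon would change the figure for those dienes only slightly. The forecaster thought that the chlorophenyl group would make N3 a somewhat poorer hydrogen acceptor. It concluded that the two ends of the path should lie close in energy. The forecaster expected the hydrogen to stand roughly midway between C2 and N3. It reasoned that the forming H2-N3 distance should be somewhat shorter than the breaking H2-C2 distance because a bond from nitrogen to hydrogen is intrinsically shorter than one from carbon. The forecaster judged that the transition state should be central with the two ends so close.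

The structures leave three things open: how high the climb is, where H2 stands at the top of it, and how the bonds share the change. Each of them needs its own evidence.

How high is the climb? Any energy needs its terms stated: unless something else is named, an energy here is an enthalpy at ωB97M-V/def2-TZVP on geometries from B3LYP-D3(BJ)/def2-SVP in the gas phase and a barrier is counted from the minimum at the reactant end of the path. For this shift the calculation gives a 24.8 kcal/mol barrier above the minimum at the reactant end of the path, in enthalpy at ωB97M-V/def2-TZVP//B3LYP-D3(BJ)/def2-SVP in the gas phase. The blind forecast of 33.0 kcal/mol for the barrier in enthalpy above the minimum at the reactant end of the path at ωB97M-V/def2-TZVP//B3LYP-D3(BJ)/def2-SVP in the gas phase lies 8.2 kcal/mol over the calculated value.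

Where, then, is the hydrogen? The carbon side needs a reference, and the calculation supplies H2-C2 measuring 1.10 Å at the reactant end of the path. How far has that bond stretched at the top of the climb? The optimised structure has H2-C2 measuring 1.38 Å at the transition state. The forecast of 1.40 Å for H2-C2 is 0.02 Å longer than the calculated value and counts as a hit.

The nitrogen side takes its reference from the finished bond, H2-N3 measuring 1.02 Å at the product end of the path. And how close has the hydrogen come to its new partner on the way there? The saddle geometry shows H2-N3 measuring 1.33 Å at the transition state. The forecast of 1.32 Å for H2-N3 is 0.01 Å shorter than the calculated value and counts as a hit.

Distances alone leave open how the bonding is shared out, and a careful reader will ask for bond orders. Charges are IAO charges and bond orders are Wiberg bond orders in the IAO basis, at B3LYP-D3(BJ)/def2-SVP. For the two bonds to hydrogen the calculation has a bond order of 0.43 for H2-N3 at the transition state and a bond order of 0.45 for H2-C2. Along the chain of heavy atoms stand a bond order of 1.33 for C2-C6 and a bond order of 1.39 for C6-C7, and beside them a bond order of 1.36 for C7-C4 and a bond order of 1.47 for C4-N3.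

What about the charges on the three atoms at the centre of the shift? A charge at the saddle point needs the same atom's value at the start beside it. The travelling atom appears as H2 with a charge of 0.15 e at the reactant end of the path and as H2 with a charge of 0.21 e at the transition state. Its carbon partner stands as C2 with a charge of -0.39 e at the reactant end of the path and as C2 with a charge of -0.46 e at the transition state. The receiving atom stands as N3 with a charge of -0.28 e at the reactant end of the path and as N3 with a charge of -0.25 e at the transition state.

How far has each changing bond come? H2-N3 has covered 49% of the way to its product bond order, and H2-C2 has covered 53% of the way to its product bond order. At the transition state, H2-C2 and H2-N3 are about equally far along. The path has a single stage. The two forming and breaking bonds have made 51% of their change in bond order on average at the transition state. The blind forecast that the transition state would be central holds: the transition state is central.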